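`[H]/[O+:7]=[C-:6]\[CH:2]=[CH:5]/C.[H][H]`

On seeing the structures, the forecaster thought of a carbene carbon at C6, flanked by a hydroxyl oxygen and tied through C2 to the alkene end C5. The forecaster pictured dihydrogen handing one hydrogen to C6 and the other to C5 in one cyclic array.

How high would the barrier be? The forecaster reasoned that a carbene centre should attack the bond of dihydrogen readily. It reasoned that the hydroxyl group would make the climb harder than for a bare carbene, and that the long reach of the second hydrogen to C5 would add to the cost. The forecaster concluded that the barrier should still stay under that of a hydrogen transfer to an ordinary diene.

Where would the saddle point lie? The forecaster argued that a carbene going to a closed-shell enol should release much energy, so the transition state should come early. It expected Ha-Hb to be stretched only in part, and it expected C6-Ha to be still long at that point.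

Now the names and the drawn changes. Partner A is `[H]/[O+:7]=[C-:6]\[CH:2]=[CH:5]/C`, which bears C2, C5, C6 and O7, and partner B is `[H][H]`, which bears Ha and Hb. As drawn, C6-Ha forms, C5-Hb forms and Ha-Hb breaks. At the saddle point the reacting atoms make a ring of five atoms.

What does the geometry of the saddle point look like? The optimised structure has C6-Ha at 1.64 Å at the transition state. The forecast of 1.48 Å for C6-Ha came out 0.16 Å too short. The same bond ends as C6-Ha at 1.10 Å at the product end of the path.

The bond inside partner B comes next. It starts as Ha-Hb at 0.77 Å at the reactant end of the path, and the saddle point shows Ha-Hb at 0.89 Å at the transition state. For this length, the forecast of 0.95 Å for Ha-Hb came out 0.06 Å too long, which counts as a hit.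

The remaining contact is the one to the alkene end: C5-Hb at the transition state, 1.96 Å, is longer than C6-Ha, 1.64 Å. The vibration that carries the system over the top is a single imaginary frequency of 855i cm-1.

How far have the bonds come? A word on the measures: the bond orders are of Wiberg's kind, in the IAO basis and the charges are IAO charges, at B3LYP-D3(BJ)/def2-SVP. By them, C6-Ha has covered 30% of the way to its product bond order at the transition state, and Ha-Hb has covered 33% of the way to its product bond order. For the contact at C5, C5-Hb has covered 21% of the way to its product bond order. Across the set, the three forming and breaking bonds have made 28% of their change in bond order on average. On the place of the saddle point along the path, the blind forecast that the transition state would be early holds: the saddle point is early.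

What does it cost to bring the two partners into shape? The convention comes before any energy: the level is M06-2X/def2-TZVP//B3LYP-D3(BJ)/def2-SVP in the gas phase and the energies are given in electronic energy, unless something else is named; a barrier is counted from the complex of the two partners. In the split of the barrier, the 27.4 kcal/mol of electronic energy to distort partner A, the 5.0 kcal/mol of electronic energy to distort partner B and the electronic interaction energy of -6.2 kcal/mol between them add up to the barrier of 26.2 kcal/mol in electronic energy above the separated molecules at B3LYP-D3(BJ)/def2-SVP in the gas phase.

How do the two ends of the path compare? The calculation finds a -76.8 kcal/mol reaction energy in electronic energy between the minima at the two ends of the path at M06-2X/def2-TZVP//B3LYP-D3(BJ)/def2-SVP in the gas phase.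

How high is the climb itself? The saddle point stands at a barrier of 34.1 kcal/mol in electronic energy above the complex of the two partners at M06-2X/def2-TZVP//B3LYP-D3(BJ)/def2-SVP in the gas phase. The blind forecast of 23.0 kcal/mol for the barrier in electronic energy above the complex of the two partners at M06-2X/def2-TZVP//B3LYP-D3(BJ)/def2-SVP in the gas phase came out 11.1 kcal/mol too low.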